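Look at this case with me, and begin where the forecaster began. It had the structures, the list of changing bonds, the level and the medium, and it had not one number from the calculation. You get the same view: `O[C@@H]([C@H]1C(N2C(=C(C[C@@H]21)c1cnc(cc1)CN)[C@]([NH2+:2]CCC)([O-:5])OCC(F)(F)F)=O)C.c1[nH:3][c:10](=[O:7])ccc1>>C1(=O)N2[C@H](CC(=C2[C@](OCC(F)(F)F)([NH:2]CCC)[OH:5])c2ccc(CN)nc2)[C@H]1[C@@H](C)O.[OH:7][c:10]1[n:3]cccc1`.

What can you read off that drawing? On the left, one carbon of the substrate has four neighbours: N2, O5, the oxygen of the trifluoroethoxy group and a carbon of the ring system. N2 carries H2 and a formal plus charge, and O5 carries a formal minus charge. The pyridone has H3 on its ring nitrogen N3, and O7 is doubly bonded to C10. On the right, the former H3 sits on O5 and the former H2 sits on O7. So O5-H3 and H2-O7 form, while N2-H2 and N3-H3 break. What happens here is a proton relay by way of 2-pyridone which converts a zwitterionic tetrahedral adduct into the neutral one.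

What would you make of that? The forecaster reasoned that the separated charges of the substrate would be very costly in the gas phase, with nothing to screen them. It thought that O5 would remain a very strong base. The forecaster concluded that neutralising those charges would release a great deal of energy. The forecaster inferred the height of the barrier from that release and from a shallow well for the reactants.

And the protons? The forecaster reasoned that O5 was by far the strongest base present, and that O7 would be a weak base until N3 had lost its proton. The forecaster expected H3 to move from N3 to O5 first; that move should raise the basicity of O7, and H2 should then leave N2. The forecaster expected N3-H3 to be clearly stretched at the transition state. N2-H2 should be stretched less, since H2 would be strongly polarised toward O7 but would not be handed over yet.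

So what does the calculation say? Geometries and energies are those of a neural network potential named OrbMol v2. Barriers start from the minimum on the reactant side, as gas-phase electronic energy; in that minimum the molecules lie together as a single complex.

Over the whole step, the calculation finds a reaction energy that comes to -1.1 kcal/mol from start to end of the path, the products lying together as one complex. At this level, and measured from complex to complex, that is a smaller release of energy than the forecaster expected. How high is the climb? It comes out as a barrier of 6.2 kcal/mol. The blind forecast of 2.5 kcal/mol for the barrier ended up 3.7 kcal/mol too low. Just one starting arrangement and conformer of the partners was followed.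

Now the two bonds that form. The optimised structure shows O5-H3 of length 1.19 Å in the transition structure and an H2-O7 distance of 1.30 Å at the saddle. H2-O7 at the saddle point, 1.30 Å, is longer than O5-H3, 1.19 Å. The same two bonds come to an O5-H3 distance of 1.00 Å in the path's last minimum and an H2-O7 distance of 1.00 Å at the path's end.

Next, the bond orders. GFN2-xTB yielded the Wiberg bond orders. For the bonds that form, you read an O5-H3 bond order of 0.45 at the saddle and an H2-O7 bond order of 0.34. For the bonds that break, you read an N2-H2 bond order of 0.54 and an N3-H3 bond order of 0.41. On the pyridone side, you also find an O7-C10 bond order of 1.32.

Finally, the lengths of the bonds that break. Take N2-H2, where you find an N2-H2 length of 1.05 Å at the reactant end and an N2-H2 distance of 1.20 Å at the saddle point. The forecast of 1.13 Å for N2-H2 ended up 0.07 Å too short. What about N3-H3? The calculation finds N3-H3 of length 1.04 Å at the start of the path and an N3-H3 distance of 1.30 Å in the transition structure. The forecast of 1.28 Å for N3-H3 was 0.02 Å too short. The potential mimics ωB97M-V with def2-TZVPD. The energy of the saddle point was lowered by three tenths of a kcal/mol, a shift fitted to DFT on like steps. Zero-point energy is not part of the electronic energies, and a hydrogen moves in this step.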